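`[Ni:4](<-[C:5]1N(c2c(cc(cc2C)C)C)C=CN1c1c(C)cc(C)cc1C)([CH2:3][CH2:6]c1c(cc2c(c1)n(C1CC1)cc(c2=O)C(=O)O)F)[Cl:1]`

Look first at what stays put. The fused ring system, with its cyclopropyl group on nitrogen, its fluorine atom and its carboxylic acid, comes through the step unchanged, and C6 stays bonded to that ring system and to C3. Here is the step, from the alkyl nickel chloride to the nickel hydride:

`[Ni:4](<-[C:5]1N(c2c(cc(cc2C)C)C)C=CN1c1c(C)cc(C)cc1C)([CH2:3][CH2:6]c1c(cc2c(c1)n(C1CC1)cc(c2=O)C(=O)O)F)[Cl:1]>>[NiH:4]<-1(<-[CH2:3]=[CH:6]1c1cc2c(c(=O)c(C(=O)O)cn2C2CC2)cc1F)(<-[C:5]1N(C=CN1c1c(cc(cc1C)C)C)c1c(cc(C)cc1C)C)[Cl:1]`

The step is a beta-hydride elimination at nickel. What sits on the metal? In the starting complex Ni4 holds a dimesityl imidazolylidene carbene and chloride. Ni4 also holds C3, a methylene carbon that carries C6. Which atoms move? As the drawing has it, Ni4-H6 forms, and C6-H6 breaks; C6 joins Ni4 as part of the bound alkene. At the end of the drawing, C3 and C6 together form that alkene, and C6 keeps the fused ring system. Coordinates and energies stem from OrbMol v2, a neural network potential. Does the metal touch anything else at the start? The drawing leaves it out, but at the start H6 and C6 are already held by Ni4, an agostic contact. Which ligand stands across from which? At the start C3 stands across Ni4 from C5, at the end the former H6 from Cl1; rearranged forms were not computed.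

Now walk along the path, and begin with the moving atom. Ni4-H6 runs from 1.63 Å through 1.44 Å at the top of the barrier to 1.43 Å. C6-H6 is 1.22 Å in the starting form, and in the starting form Ni4-C6 reads 2.11 Å. Turn next to the carbon frame. In the starting form Ni4-C3 is 1.89 Å, at the top of the barrier 2.00 Å, and C3-C6 goes from 1.48 Å through 1.40 Å at the top of the barrier to 1.36 Å. What do the remaining ligands do? In the starting form Ni4-C5 is 1.96 Å, at the top of the barrier 1.91 Å, in the final form 1.87 Å, and Ni4-Cl1 goes from 2.19 Å through 2.25 Å at the top of the barrier to 2.27 Å. What is missing from this walk? No length is given for C6-H6 in the transition structure, where the method is less sure.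

On to the energies. OrbMol v2 was fitted to ωB97M-V/def2-TZVPD, and a small network trained at this level on similar steps corrected its electronic energies. Which spin state do you have here? All three points were computed with paired spins, as a singlet. The zero is the starting minimum, in gas-phase electronic energy. What separates the starting form from the top? You find a barrier of 2.5 kcal/mol. A single initial conformer stands behind the barrier. How do the two ends compare? End minus start comes to 0.3 kcal/mol, and the two count as level. How much weight can so slim a barrier carry? One barrier of the step, forward or back, lies near the error of the method. Does the energy count the zero-point motion of H6? Zero-point energy is missing from the electronic energies, while a hydrogen moves in this step.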